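`COc1cccc[c:5]1[C:1](=[O:2])[N-:7][Br:6]`

C5-N7 has to form, and C5-C1 and N7-Br6 have to break, in `COc1cccc[c:5]1[C:1](=[O:2])[N-:7][Br:6]>>COc1cccc[c:5]1[N:7]=[C:1]=[O:2].[Br-:6]`. As drawn, from left to right, this step is a Hofmann rearrangement of an N-haloamide anion to an isocyanate and a halide ion.

Read the reactant atom by atom. C5 is a ring carbon, and the neighbouring ring carbon bears the methoxy group. C5 carries C1, the carbonyl carbon with O2 on it. C1 is joined to N7, which bears the negative charge and holds Br6. On the right of the arrow, N7 stands on C5 and C1 sits between N7 and O2 in the isocyanate group. Br6 has gone off as the bromide ion, which now bears the negative charge. C1-N7 rises to a double bond. The ring carbon C5 thus exchanges its partner C1 for N7, while C1 stays bound to N7 and to O2 in both structures. The methoxy group and the other ring atoms stand as drawn on both sides. Open are the sequence of these changes, the place of the transition state and the height of the climb.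

As for the bonds, charges are IAO charges and bond orders are Wiberg bond orders in the IAO basis. Does N7-Br6 change together with the two bonds at C5, or one after the other? Along the path N7-Br6 changes before C5-N7, and along the path N7-Br6 changes before C5-C1. How far along the path does each of the three bonds reach its midpoint? N7-Br6 is half changed at 27% of the stretch of the path in which the bonds change, C5-N7 is half changed at 43% of that stretch, and C5-C1 is half changed at 50% of that stretch. The path runs in one stage.

Energies now join the bonds: unless something else is named, an energy here is an electronic energy at B3LYP-D3(BJ)/ma-def2-SVP (with p functions on hydrogen) in a conductor-like polarizable continuum model of water, and a barrier is counted from the minimum at the reactant end of the path; the geometries were optimised in that medium too. The atoms to look at on the climb are N7 and Br6, with C5 beside them. 26% into the stretch of the path in which the bonds change, the electronic energy at B3LYP-D3(BJ)/ma-def2-SVP (with p functions on hydrogen) in a conductor-like polarizable continuum model of water stands at 12.0 kcal/mol above the minimum at the reactant end of the path; C5-N7 is 2.03 Å long (bond order 0.24), C5-C1 is 1.57 Å long (0.78), N7-Br6 is 2.45 Å long (0.48).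

Where on the path does the transition state lie? The transition state comes at 33% of the stretch of the path in which the bonds change, and judged by how far the bond changes have come, the transition state is early. Which bond has come furthest at that point? N7-Br6 is further along than C5-N7 at the transition state, and N7-Br6 is further along than C5-C1 at the transition state.

How much energy does the climb to the transition state take? The climb comes out as a barrier of 13.1 kcal/mol in electronic energy above the minimum at the reactant end of the path at B3LYP-D3(BJ)/ma-def2-SVP (with p functions on hydrogen) in a conductor-like polarizable continuum model of water. Beside it stands a barrier of 17.8 kcal/mol in electronic energy above the minimum at the reactant end of the path at ωB97M-V/def2-TZVP//B3LYP-D3(BJ)/ma-def2-SVP (with p functions on hydrogen) in a conductor-like polarizable continuum model of water.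

The next atom to look at is C5, the meeting point of C5-N7 and C5-C1. 75% into the stretch of the path in which the bonds change, the electronic energy at B3LYP-D3(BJ)/ma-def2-SVP (with p functions on hydrogen) in a conductor-like polarizable continuum model of water stands at 15.8 kcal/mol below the minimum at the reactant end of the path; C5-N7 is 1.46 Å long (bond order 0.90), C5-C1 is 2.01 Å long (0.11), N7-Br6 is 3.00 Å long (0.01). At 75% of that stretch the path is not yet at its end: the energy there lies 28.9 kcal/mol above the minimum at the product end of the path. The calculation finds a -44.7 kcal/mol reaction energy in electronic energy between the minima at the two ends of the path at B3LYP-D3(BJ)/ma-def2-SVP (with p functions on hydrogen) in a conductor-like polarizable continuum model of water.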